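`C/[N:3]=[CH:2]/[CH-:5][N+:1]#[C:6]c1ccc(Cl)cc1`

A methyl group on N3 and a para-chlorophenyl group on C6 mark the two ends of the chain in `C/[N:3]=[CH:2]/[CH-:5][N+:1]#[C:6]c1ccc(Cl)cc1>>C[n:3]1[cH:2][cH:5][n:1][c:6]1-c1ccc(Cl)cc1`. The step drawn here, read from left to right, is a ring closure of a C-imidoyl nitrile ylide to an imidazole. The reactant `C/[N:3]=[CH:2]/[CH-:5][N+:1]#[C:6]c1ccc(Cl)cc1` is an open chain running N3, C2, C5, N1, C6, with the para-chlorophenyl ring as its one ring. N3 carries a double bond to C2, a carbon with one hydrogen. C5 also bears one hydrogen, and it carries the formal negative charge. The formal positive charge stands on the neighbouring N1, which has a triple bond to C6. The product `C[n:3]1[cH:2][cH:5][n:1][c:6]1-c1ccc(Cl)cc1` is a neutral imidazole with a five-membered ring, and both formal charges of the reactant are gone. The one new bond as drawn is C6-N3, which closes that ring, and no bond is gone as drawn. N3 has two bonded neighbours in the reactant and three in the product, and the same count applies to C6, which ends as the ring carbon between N1 and N3. In a Kekulé form of the product, C2-N3 drops to a single bond, C5-C2 rises to a double bond, and C6-N1 drops from a triple to a double bond. Energies, geometries and harmonic frequencies alike come from B3LYP-D3(BJ)/def2-SVP, gas phase; for both reaction energies the reactant side's energy is taken off the product side's: a difference between the reactant and the product, each at its lowest located minimum; throughout this class one molecule becomes another; each species counts as an ideal gas at 1 atm, 298.15 K; what is called the entropy term is minus the temperature times the change of entropy: plus where entropy is lost, minus where it is gained. A correction of +5.1 kcal/mol leads from this step's reaction energy of -58.4 kcal/mol in electronic energy to -53.3 kcal/mol in free energy. The correction splits into +2.1 kcal/mol from zero-point energy and thermal enthalpy and +3.0 kcal/mol from the entropy term. Class aside, over 17,607 computed steps in which one molecule becomes another, none larger than 26 non-hydrogen atoms, the corrections have +0.1 kcal/mol as their median, and four in five of them lie from -1.6 kcal/mol to +3.1 kcal/mol; for any such step of a class not counted here the rule by the count of molecules lets the electronic reaction energy stand as the estimate; margin 3.0 kcal/mol. The 77 steps counted for this class have their median correction at +4.9 kcal/mol, and four in five of the corrections lie between +3.8 kcal/mol and +5.8 kcal/mol; this step's own correction lies inside that range. The class's rule gives a further step's reaction energy in free energy as its electronic reaction energy plus 4.9 kcal/mol, and its margin is 1.1 kcal/mol, and at least four in five of the counted corrections lie that near the median; what the margin covers is the correction's spread, not the error of a reaction energy. On this step the rule by the count of molecules adds nothing: -58.4 kcal/mol against -53.3 kcal/mol computed, 5.1 kcal/mol apart, outside the count's margin of 3.0 kcal/mol. With the class's median instead, -58.4 kcal/mol plus 4.9 kcal/mol makes -53.5 kcal/mol, 0.2 kcal/mol away from the computed -53.3 kcal/mol, inside the class's margin of 1.1 kcal/mol; of the two the class's rule lands nearer. B3LYP-D3(BJ)/def2-SVP puts this step's electronic reaction energy too high: on the same geometries ωB97M-V/def2-TZVP gives -66.2 kcal/mol.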